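How far does the barrier of this step differ from one level of theory to the next: `C1CC1/[CH:8]=[CH:6]/[CH:9]=[CH2:3].O=[N+]([O-])[C:2]#[C:4]C(F)(F)F>>O=[N+]([O-])[C:2]1=[C:4](C(F)(F)F)[C@@H:8](C2CC2)[CH:6]=[CH:9][CH2:3]1`?

Start with the bonds that have to be made. C3-C2 joins the methylene end of the diene to the carbon bearing the nitro group, and C8-C4 joins the carbon bearing the cyclopropyl group to the carbon bearing the trifluoromethyl group. No bond has to break outright. Bonds already there change their drawn order: C3-C9 drops to a single bond, C6-C8 drops to a single bond, and C9-C6 rises to a double bond. C2-C4, triple in the alkyne, is drawn double in the product. The drawn product has a six-membered ring of C2, C4, C8, C6, C9 and C3. The step drawn here, read from left to right, is a Diels-Alder reaction with an alkyne as the dienophile.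

At the saddle point the reacting atoms form a ring of six atoms. That saddle point and the minima on both sides were optimised at B3LYP-D3(BJ)/def2-SVP, and every other level is a single point on those geometries. What, then, does going to each other level do to the barrier, and how high does the barrier stand at each? One convention comes ahead of the numbers: unless something else is named, barriers are counted from the separated molecules and given in electronic energy, in the gas phase, at B3LYP-D3(BJ)/def2-SVP.

Take the shifts in order, one basis set and then one functional after another. B3LYP-D3(BJ)/6-31G(d) keeps the functional of the geometry's level and swaps the basis set. From B3LYP-D3(BJ)/def2-SVP to B3LYP-D3(BJ)/6-31G(d)//B3LYP-D3(BJ)/def2-SVP the barrier, counted from the separated molecules, moves by 1.0 kcal/mol: the two values count as about the same; both barriers are in electronic energy in the gas phase. Next in line is M06-2X/6-31G(d), with the same basis set as the level just named. From B3LYP-D3(BJ)/def2-SVP to M06-2X/6-31G(d)//B3LYP-D3(BJ)/def2-SVP the barrier, counted from the separated molecules, rises by 2.9 kcal/mol; both barriers are in electronic energy in the gas phase. The remaining level is ωB97X-D/def2-TZVP. From B3LYP-D3(BJ)/def2-SVP to ωB97X-D/def2-TZVP//B3LYP-D3(BJ)/def2-SVP the barrier, counted from the separated molecules, rises by 7.7 kcal/mol; both barriers are in electronic energy in the gas phase.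

Now the barriers themselves, in the same order of levels. On the geometry's own level the step has a 2.1 kcal/mol barrier at B3LYP-D3(BJ)/def2-SVP in the gas phase, in electronic energy, above the separated molecules. The next level gives the step a 1.1 kcal/mol barrier at B3LYP-D3(BJ)/6-31G(d)//B3LYP-D3(BJ)/def2-SVP in the gas phase, in electronic energy, above the separated molecules, and the same saddle point has a 7.5 kcal/mol barrier at B3LYP-D3(BJ)/6-31G(d)//B3LYP-D3(BJ)/def2-SVP in the gas phase, in electronic energy, above the complex of the two partners. The depth of the complex is no sharp number here: in a double-zeta basis close partners borrow each other's basis functions, and that lowers both the complex and the transition state by a few kcal/mol against the separated molecules. Two levels remain. The step comes out with a 5.0 kcal/mol barrier at M06-2X/6-31G(d)//B3LYP-D3(BJ)/def2-SVP in the gas phase, in electronic energy, above the separated molecules. The final entry is a 9.8 kcal/mol barrier at ωB97X-D/def2-TZVP//B3LYP-D3(BJ)/def2-SVP in the gas phase, in electronic energy, above the separated molecules.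

What about the two ends of the step, reactants on one side and the ring product on the other? The calculation gives a -84.3 kcal/mol reaction energy at B3LYP-D3(BJ)/def2-SVP in the gas phase, in electronic energy, between the separate, relaxed molecules of the two sides. The next level has a -83.8 kcal/mol reaction energy at B3LYP-D3(BJ)/6-31G(d)//B3LYP-D3(BJ)/def2-SVP in the gas phase, in electronic energy, between the separate, relaxed molecules of the two sides. Then comes a -89.5 kcal/mol reaction energy at M06-2X/6-31G(d)//B3LYP-D3(BJ)/def2-SVP in the gas phase, in electronic energy, between the separate, relaxed molecules of the two sides. The series closes with a -81.4 kcal/mol reaction energy at ωB97X-D/def2-TZVP//B3LYP-D3(BJ)/def2-SVP in the gas phase, in electronic energy, between the separate, relaxed molecules of the two sides.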